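The forecaster thought first of a shift of one carbon substituent between the two nitrogens of a single nitrogen-carbon-nitrogen unit. The drawn structures, `[H]/N=[C:4](/N)[NH:3]/[C:8](O)=[N:1]/C>>[H]/N=[C:4](/N)[N:1](C)/[C:8](O)=[N:3]/[H]`, show what that reading starts with. In the reactant `[H]/N=[C:4](/N)[NH:3]/[C:8](O)=[N:1]/C` the carbon C4 is bonded to N3, which carries a hydrogen, and N1 carries the methyl group and is drawn with a double bond to C8. In the product `[H]/N=[C:4](/N)[N:1](C)/[C:8](O)=[N:3]/[H]` the carbon C4 is bonded to N1, which keeps its methyl group, and N3 keeps its hydrogen and is drawn with a double bond to C8. Between the two pictures C4-N3 breaks and N1-C4 forms. N1-C8 drops to a single bond, and C8-N3 rises to a double bond. The four reacting atoms N1, C8, N3 and C4 form a four-membered ring at the transition state.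

The forecaster reasoned that the two further nitrogens on C4 would feed electron density into that carbon as both partial bonds lengthen. It reasoned that the lone pair on N1 would make the new bond, and that N3 and the hydroxyl group on C8 could take up the density released as the double bond shifts, though it was probably mistaken about the hydroxyl group, which is a π donor and withdraws only inductively. The forecaster judged the two nitrogens of the frame to be alike, and it reasoned that the product would merely exchange a methyl group and a hydrogen between amino and imino sites. The forecaster concluded that the transition state should be central, with both partial bonds to C4 expected at one and the same stretched length. A four-membered cyclic shift was thought to be geometrically awkward, so the barrier was expected to be high despite the support that the forecaster assumed for C4.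

The geometry comes before the energies. The saddle point of the calculation shows 1.85 Å for C4-N3 and 1.86 Å for N1-C4 at the transition state. For what follows on bonding, the bond orders are of Wiberg's kind, in the IAO basis and the charges are IAO charges, at B3LYP-D3(BJ)/def2-SVP on the data set's geometries. For the two bonds to the migrating carbon the calculation gives a bond order of 0.49 for C4-N3 at the transition state and a bond order of 0.46 for N1-C4. The two bonds of the frame that are retained show a bond order of 1.49 for N1-C8 and a bond order of 1.30 for C8-N3. On the share of change reached: C4-N3 has made 54% of its change in bond order, and N1-C4 has made 46% of its change in bond order. In the mean, on average the two forming and breaking bonds stand at 50% of their change in bond order. The charges that the calculation gives are a charge of 0.40 e on C4, a charge of -0.27 e on N1 and a charge of -0.53 e on N3.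

The question of height needs a convention: energies are given in electronic energy at B3LYP-D3/TZVP in the gas phase, unless something else is named, and a barrier is counted from the reactant as the data set optimised it on its own. The energies are the RGD1 data set's own, at B3LYP-D3/TZVP; the set assigned the saddle point to this reaction with a trained classifier and reports no path followed from it at a DFT level; bond orders and charges are ours, at B3LYP-D3(BJ)/def2-SVP on the data set's geometries. The data set lists this step in the opposite direction: the side told here as the reactant is the one that it lists as the product, and the barrier told here is counted from the data set's own energies of the saddle point and of that side. For the shift of C4 the calculation gives a 50.1 kcal/mol barrier in electronic energy at B3LYP-D3/TZVP in the gas phase (above the reactant as the data set optimised it on its own). The balance between the two sides comes out as a reaction energy of -1.3 kcal/mol in electronic energy at B3LYP-D3/TZVP in the gas phase (between the molecules of the two sides, each as the data set optimised it on its own). For the way back the calculation gives a reverse barrier of 51.4 kcal/mol in electronic energy at B3LYP-D3/TZVP in the gas phase (above the product as the data set optimised it on its own).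

The verdicts can now be taken item by item. On the bond that breaks: the blind forecast of 1.95 Å for C4-N3 at the transition state was 0.10 Å too long, which counts as a hit. On the bond that forms: the forecast of 1.95 Å for N1-C4 was 0.09 Å too long, which counts as a hit. On the position of the saddle point: the blind forecast that the transition state would be central holds: the transition state is central. On the height: the blind forecast of 38.0 kcal/mol for the barrier in electronic energy at B3LYP-D3/TZVP in the gas phase (above the reactant as the data set optimised it on its own) was 12.1 kcal/mol too low.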